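I look at the step the way the forecaster did: `c1coc(/[CH:9]=[CH:1]/[CH:5]=[CH2:4])c1.O=C[C:8](Cl)=[CH2:6]>>O=C[C@@:8]1(Cl)[C@H:9](c2ccco2)[CH:1]=[CH:5][CH2:4][CH2:6]1`. The step drawn here, read from left to right, is a Diels-Alder reaction. Partner A is `[CH2:4]=[CH:5]/[CH:1]=[CH:9]/c1ccco1`, which bears C1, C4, C5 and C9, and partner B is `[CH2:6]=[C:8](Cl)C=O`, which bears C6 and C8.

The forecaster thought that the chlorine and the formyl group would make C8 strongly electron-poor. It reasoned that C6 would be the natural site for the more developed bond. The forecaster argued that the furyl ring on C9 would feed electron density along the chain, so that C4 would be the most nucleophilic end. It expected C4-C6 to run well ahead at the transition state. The forecaster reasoned that C9-C8 should trail, because a furyl-bearing carbon would have to meet a carbon about to become quaternary. From that reasoning the forecaster guessed one length for each forming bond, the smaller for C4-C6 and the greater for C9-C8. It reasoned that a doubly activated partner B and an electron-rich partner A should keep the barrier down. The forecaster guessed a figure for that barrier. The forecaster concluded that the transition state should be early because the forming bonds would still be long.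

Before any number, I fix what the drawing demands. Two bonds form: C4-C6 and C9-C8. The new ring has six members: C8, C9, C1, C5, C4 and C6. C1-C5 rises to a double bond. C4-C5, C1-C9 and C6-C8 each drop to a single bond. The path taken here is exo, with the formyl group s-cis to the C6-C8 double bond. That much I commit to.

Now the saddle point, one bond at a time. The optimised structure has C4-C6 at 2.01 Å at the transition state. The forecast of 2.08 Å for C4-C6 was 0.07 Å too long, which counts as a hit. I move to the other forming bond, and the calculation places C9-C8 at 2.85 Å. The forecast of 2.75 Å for C9-C8 was 0.10 Å too short, which counts as a hit.

Lengths alone leave me short of a measure of progress, so I need bond orders. By bond order is meant the Wiberg bond order in the IAO basis, by charge the IAO charge, at B3LYP-D3(BJ)/def2-SVP. At the saddle point I read a C4-C6 bond order of 0.50 at the transition state and a C9-C8 bond order of 0.11. In the chain of partner A I find a C4-C5 bond order of 1.40, a C1-C9 bond order of 1.49 and a C5-C1 bond order of 1.37. On partner B I find a C6-C8 bond order of 1.40.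

How far has each new bond come? C4-C6 stands at 48% of its change in bond order, and C9-C8 stands at 11% of its change in bond order. On average the two forming bonds stand at 30% of their change in bond order. The blind forecast that the transition state would be early holds: this is an early transition state.

Next, the course of the path. The path runs in two stages through a single transition state, with no minimum between them. Along the path C4-C6 changes before C9-C8. I attach one number to this: the saddle point carries a synchronicity of 0.38 at the transition state.

What of the charge? Partner A has given up 0.18 e of charge at the transition state, and partner B has taken up 0.18 e of charge at the transition state.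

Energy comes next. The level is ωB97M-V/def2-TZVP//B3LYP-D3(BJ)/def2-SVP in the gas phase, the energies are given in electronic energy and a barrier is counted from the separated molecules, unless something else is named. What does it cost to bring the partners into their saddle-point shapes? The electronic distortion energy of partner A at B3LYP-D3(BJ)/def2-SVP in the gas phase, 14.8 kcal/mol, is larger than that of partner B, 10.1 kcal/mol. Set against this I have an electronic interaction energy of -20.3 kcal/mol between the two distorted partners at the transition state at B3LYP-D3(BJ)/def2-SVP in the gas phase.

I note the whole step as well, with a reaction energy that comes to -42.5 kcal/mol in electronic energy between the separate, relaxed molecules of the two sides at ωB97M-V/def2-TZVP//B3LYP-D3(BJ)/def2-SVP in the gas phase.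

Then the surroundings, one check only. At B3LYP-D3(BJ)/def2-SVP, in electronic energy, the SMD (solvation model based on density) continuum model of toluene in place of the gas phase moves the barrier, counted from the separated molecules, by 0.0 kcal/mol: the two values count as about the same.

Last comes the climb itself, and I take it across the functionals in turn. With the saddle point and the minima on both sides kept as optimised at B3LYP-D3(BJ)/def2-SVP, the barrier in electronic energy above the separated molecules in the gas phase comes to 4.7 kcal/mol at B3LYP-D3(BJ)/def2-SVP, 8.3 kcal/mol at B3LYP-D3(BJ)/def2-TZVP, 9.9 kcal/mol at M06-2X/6-311+G(d,p), 6.0 kcal/mol at PBE0-D3(BJ)/def2-TZVP and 13.8 kcal/mol at ωB97M-V/def2-TZVP. The blind forecast of 13.5 kcal/mol for the barrier in electronic energy above the separated molecules at ωB97M-V/def2-TZVP//B3LYP-D3(BJ)/def2-SVP in the gas phase was 0.3 kcal/mol too low, which counts as a hit.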